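Question: which bonds change in `C[C@@H:7]([CH:2]=O)[CH2:4]O>>C/[CH:7]=[CH:4]/O.O=[CH2:2]`, and what barrier does the calculation give for this step? C2-H4 has to be made, C4-H4 and C7-C2 have to be broken, and C7-C4 rises to a double bond. A carbon-hydrogen bond forms, a carbon-carbon bond breaks, a carbon-hydrogen bond breaks and a carbon-carbon single bond becomes a double bond: this step and the other members of its class, steps that start from one molecule, taken from two public data sets and computed anew, share this pattern of bonds. Membership goes by the changing bonds and by which of them share an atom, not by what else the molecule bears; the largest member has 10 non-hydrogen atoms.

The reactant `C[C@@H:7]([CH:2]=O)[CH2:4]O` is an open-chain aldehyde with one stereocentre, C7. C7 carries a methyl group, one hydrogen, the aldehyde carbon C2 and the hydroxymethyl carbon C4. C2 bears the carbonyl oxygen and one hydrogen. C4 bears the hydroxyl oxygen, one further hydrogen and H4. C2 and C4 share C7 as a neighbour and have no bond to each other. At the saddle point C2, C7, C4 and H4 form a ring of four atoms. The one reactant molecule gives two product molecules. One is the enol `C/[CH:7]=[CH:4]/O`, with the new double bond between C7 and C4; C7 now bears the methyl group and one hydrogen, C4 the hydroxyl group and one hydrogen, and methyl and hydroxyl are drawn trans across that bond. The other is formaldehyde `[CH2:2]=O`, in which C2 now bears the former H4 beside its own hydrogen and its oxygen.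

Both barriers count from the minimum at the reactant end of the path, at B3LYP-D3(BJ)/def2-SVP in the gas phase, with geometries and harmonic frequencies of that level; in this class one molecule passes through the saddle point. The energy that vibrations keep at absolute zero, the zero-point energy, differs between starting point and saddle point: that difference is added to the electronic barrier. This step's barrier: 65.9 kcal/mol in electronic energy, 62.8 kcal/mol with zero-point energy; the correction is -3.1 kcal/mol. Four in five of 270 counted steps of the class show a correction from -5.7 kcal/mol to -2.9 kcal/mol, median -3.7 kcal/mol; this step's correction lies inside that range. On a further step of the class take 3.7 kcal/mol off the electronic barrier and keep a margin of 2.0 kcal/mol: that held in at least four of five counted steps. What the median correction gives here, 62.2 kcal/mol, misses the computed 62.8 kcal/mol by 0.6 kcal/mol: inside the margin.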